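On seeing `C[C@@]1(C=O)CN1` and `C[C@@]1(C=O)[CH-][NH2+]1`, the forecaster thought of a proton shift between two directly bonded ring atoms. The labelled reaction is `C[C@]1(C=O)[NH:6][CH2:1]1>>C[C@]1(C=O)[NH2+:6][CH-:1]1`. The hydrogen H1 leaves the ring carbon C1 and arrives on the neighbouring ring nitrogen N6. C1-H1 breaks. N6-H1 forms. As drawn, the product carries a formal negative charge on C1 and a formal positive charge on N6. No second molecule takes part, and the reacting atoms C1, H1 and N6 form a ring of three atoms at the transition state.

The forecaster reasoned that a hydrogen passing through such a tight triangle would be shared poorly by the two atoms. It reasoned that the orbitals on carbon and nitrogen would point away from each other at the small internal angle. The forecaster argued that the substituents would give the new carbanion no support. In the forecaster's view the aldehyde group would sit on the other ring carbon, and the forecaster held that it could not spread the negative charge of C1. The methyl group was thought to be equally remote. The forecaster assumed that only the attraction of the adjacent ammonium centre would steady the carbanion. It reasoned that separating charge without a surrounding medium should be costly. On the barrier, the forecaster concluded that the cost of the shift should be very high. The forecaster inferred that the transition state would lie late on the path. It pictured a carbon-hydrogen bond that would be considerably stretched, and it expected a nitrogen-hydrogen bond close to its final length.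

The geometry comes next. The calculation starts from a C1-H1 distance of 1.10 Å at the reactant end of the path and ends with an N6-H1 distance of 1.02 Å at the product end of the path. At the saddle point the calculation places N6-H1 at 1.18 Å and C1-H1 at 1.38 Å at the transition state. As for the course of the shift, the path runs in one stage.

How far each bond has changed is a matter of bond orders; by bond order is meant the Wiberg bond order in the IAO basis, by charge the IAO charge, at B3LYP-D3(BJ)/def2-SVP. The calculation gives a bond order of 0.51 for N6-H1 at the transition state and a bond order of 0.39 for C1-H1. In terms of progress, on average the two forming and breaking bonds stand at 58% of their change in bond order. The calculation also gives a synchronicity of 0.98 at the transition state. The charges describe the moving hydrogen and its carbon. For the carbon the calculation gives a charge of -0.15 e on C1 at the reactant end of the path and a charge of -0.35 e on C1 at the transition state. For the hydrogen it gives a charge of 0.14 e on H1 at the reactant end of the path and a charge of 0.27 e on H1 at the transition state.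

The question of height needs a convention: barriers are counted from the minimum at the reactant end of the path; unless something else is named they are given in electronic energy, in the gas phase, at ωB97M-V/def2-TZVP//B3LYP-D3(BJ)/def2-SVP. The calculation gives a barrier of 67.2 kcal/mol in electronic energy above the minimum at the reactant end of the path at ωB97M-V/def2-TZVP//B3LYP-D3(BJ)/def2-SVP in the gas phase. For the whole step it gives a reaction energy of 49.0 kcal/mol in electronic energy between the minima at the two ends of the path at ωB97M-V/def2-TZVP//B3LYP-D3(BJ)/def2-SVP in the gas phase. Across the three functionals, the same saddle point gives a barrier in electronic energy above the minimum at the reactant end of the path in the gas phase of 68.3 kcal/mol at B3LYP-D3(BJ)/def2-SVP, 69.3 kcal/mol at M06-2X/def2-TZVP and 67.2 kcal/mol at ωB97M-V/def2-TZVP.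

The verdicts are taken guess by guess. On the height, the blind forecast of 68.0 kcal/mol for the barrier in electronic energy above the minimum at the reactant end of the path at ωB97M-V/def2-TZVP//B3LYP-D3(BJ)/def2-SVP in the gas phase came out 0.8 kcal/mol too high, which counts as a hit. On the bond being made, the blind forecast of 1.28 Å for N6-H1 at the transition state came out 0.10 Å too long, which counts as a hit. On the bond being given up, the forecast of 1.38 Å for C1-H1 came out exactly right, which counts as a hit. On the place of the saddle point along the path, the blind forecast that the transition state would be late does not hold: the transition state is central.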